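`C1C[N+:2]([O-:6])=[CH:7]C1.C/[CH:1]=[CH:5]/CO>>C[C@@H:1]1[C@@H:7]2CCC[N:2]2[O:6][C@H:5]1CO`

`C1C[N+:2]([O-:6])=[CH:7]C1.C/[CH:1]=[CH:5]/C>>C[C@@H:1]1[C@@H:7]2CCC[N:2]2[O:6][C@H:5]1C`

Taken from left to right as drawn, the one reaction is a 1,3-dipolar cycloaddition of a nitrone to an alkene and so is the other.

The hydroxymethyl member carries a hydroxymethyl group on C5 where the methyl member carries a methyl group. On the left-hand side of each reaction stand two molecules. One is the nitrone, the same in both members: a five-membered ring of N2, C7 and three methylene carbons, with a double bond C7-N2, a positive formal charge on N2 and a negative one on O6, the oxygen attached to N2. The other is an open-chain alkene with a double bond C1-C5 and a methyl group on C1. On the right-hand side stands one fused bicyclic molecule: C7-C1 and O6-C5 are new bonds, and they close a new five-membered ring of C1, C7, N2, O6 and C5, which shares the C7-N2 bond with the ring of the nitrone. C7-N2 drops to a single bond, C1-C5 drops to a single bond, and the formal charges on N2 and O6 are gone. The changed group stands directly on C5, an atom whose bonds change: on the left-hand side C5 is an alkene carbon, on the right-hand side a ring carbon bonded to O6 and C1. In the hydroxymethyl member the group's oxygen stands on the methylene carbon attached to C5.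

Lower means further towards the negative; at 1.0 kcal/mol or less apart, two reaction energies are too close to call; neither the kind of energy nor the level changes: each number is an electronic reaction energy at B3LYP-D3(BJ)/def2-SVP; in the solvent model no structure is relaxed again: reactants and products stand as optimised in the gas phase; for both members the reaction energy is taken between the separate, relaxed molecules of the two sides, right-hand side less left-hand side.

The hydroxymethyl member has a reaction energy of -32.0 kcal/mol in the gas phase, the methyl member one of -28.3 kcal/mol; the difference comes to 3.7 kcal/mol, and the lower value belongs to the hydroxymethyl member.

Taken in a conductor-like polarizable continuum model of acetonitrile, the reaction energy is -26.9 kcal/mol in the hydroxymethyl member's case and -25.2 kcal/mol in the methyl member's; the difference comes to 1.7 kcal/mol, and the lower value belongs to the hydroxymethyl member.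

The difference, the methyl member's reaction energy less the hydroxymethyl member's, is what a formal exchange would cost or give: the methyl member's reaction forwards together with the hydroxymethyl member's backwards.

Between the gas phase and the conductor-like model of acetonitrile the shifts in reaction energy are +5.1 kcal/mol for the hydroxymethyl member, +3.1 kcal/mol for the methyl member; the difference between the two changes by 2.0 kcal/mol, from +3.7 kcal/mol to +1.7 kcal/mol.

From 353 reactions of this class 286 pairs were formed and counted: one reaction energy shifts by 3.9 kcal/mol and a pair's difference by 0.7 kcal/mol (median sizes); in eight pairs out of ten the difference changes by 1.4 kcal/mol at most; for the 195 pairs that can be ranked in the gas phase, the ranking in the conductor-like model of acetonitrile is the same in 161, reversed in none and too close to call in 34; this pair was itself counted.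

If a further pair from the class is to be judged, estimate the difference in the conductor-like model of acetonitrile by the one in the gas phase; eight times out of ten the two lie within 1.4 kcal/mol; the lower member stays the lower in 161 of 195 pairs that can be ranked; single reaction energies are shifted at least twice as much, 3.9 kcal/mol against 0.7 kcal/mol in the median; the 1.4 kcal/mol reflects how the differences scatter, not how accurate the continuum model is.

This pair: a change of 2.0 kcal/mol in the difference, outside the 1.4 kcal/mol that covers eight pairs in ten; the ranking is the same both times: the hydroxymethyl member lies lower in the gas phase and in the conductor-like model of acetonitrile.

How often such an estimate holds was counted on some computed cases of the class; for further cases it may hold less often.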